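Which bonds have to be made and broken, and between which labelled atoms, in `CC[C:1](C(=O)OC)=[N+:2]=[N-:8].C[C:9]#[C:3]Br>>CC[C@@:1]1(C(=O)OC)[N:2]=[N:8][C:9](C)=[C:3]1Br`?

The step drawn here, read from left to right, is a 1,3-dipolar cycloaddition of a diazo compound to an alkyne.

C1-C3 and N8-C9 are the new bonds on the product side. No pair of atoms bonded on the left stands apart on the right. C1-N2 drops to a single bond, and C3-C9, a triple bond on the left, is a double bond on the right.

What are the two molecules on the left? `CC[C:1](C(=O)OC)=[N+:2]=[N-:8]` is the diazo compound: C1 carries an ethyl group and a methyl ester group and is doubly bonded to N2, and N8 is the terminal nitrogen. N2 bears the formal positive charge and N8 the formal negative one. `C[C:9]#[C:3]Br` is the alkyne, with a methyl group on C9 and a bromine atom on C3.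

What stands on the right? `CC[C@@:1]1(C(=O)OC)[N:2]=[N:8][C:9](C)=[C:3]1Br` is one molecule with no formal charges and a ring of five atoms: C1, N2, N8, C9 and C3. The terminal nitrogen N8 is bonded to the methyl-bearing C9, and C1 to the bromine-bearing C3. C1 bears four different groups in the product and is a stereocentre, drawn as one enantiomer.

Both levels are run on one set of geometries, from B3LYP-D3(BJ)/def2-SVP; the comparison is of electronic energies in the gas phase; by reaction energy is meant the difference between the separate, relaxed molecules of the two sides. This step's reaction energy reads -51.4 kcal/mol at B3LYP-D3(BJ)/def2-SVP and -54.9 kcal/mol at ωB97M-V/def2-TZVP: a shift of -3.5 kcal/mol. Among the 479 steps counted for this class, the same change of level shifts the reaction energy by -2.4 kcal/mol in the median, by -4.2 kcal/mol to -0.6 kcal/mol in eight of ten; this step is among those counted and lies inside that span. On a further step of the class, the estimate of the reaction energy at ωB97M-V/def2-TZVP is the value at B3LYP-D3(BJ)/def2-SVP less 2.4 kcal/mol; 1.8 kcal/mol is the margin, that span's farthest reach from its median; the margin tells how well the one level can stand in for the other in this class, not how accurate either is. For this step the rule yields -51.4 kcal/mol less 2.4 kcal/mol, that is -53.8 kcal/mol; the calculation at ωB97M-V/def2-TZVP has -54.9 kcal/mol; the two values lie 1.1 kcal/mol apart, inside the margin.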